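At the reactant end of the path stands `C[O:5][C:8][CH2:7]c1ccco1`. Its divalent carbon C8 has two neighbours, O5 and C7, and carries no hydrogen. O5 bears the methyl group. C7 bears H7, another hydrogen and the furan ring, a five-membered ring with one oxygen atom, attached through the ring carbon next to that oxygen. The structure at the other end of the path is `C[O:5]/[CH:8]=[CH:7]\c1ccco1`. There the former H7 sits on C8, a double bond joins C7 and C8, and C7 keeps its other hydrogen and the furan ring.

The step drawn here, read from left to right, is a 1,2-shift of hydrogen in a singlet carbene.

The drawings call for these changes: H7-C7 breaks, H7-C8 forms, and C7-C8 rises to a double bond. Counting neighbours gives the same account: C8 goes from two neighbours to three, and C7 from four to three. H7 starts and ends on adjacent atoms, so it travels along a bond that is present in both drawings. The methyl group and the furan ring are drawn with the same bonds on both sides, and O5 stands on C8 in both. These are the drawn changes, and the account now takes them along the path from the reactant end to the product end.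

What follows is electronic energy at B3LYP-D3(BJ)/def2-SVP in the gas phase wherever nothing else is named, with each barrier counted from the minimum at the reactant end of the path. By bond order is meant the Wiberg bond order in the IAO basis.

The atom to look at is H7, bonded to C7 in the reactant and to C8 in the product. Where does H7 stand near the start of the stretch, and what is the energy there? At 5% of the stretch of the path in which the bonds change the electronic energy at B3LYP-D3(BJ)/def2-SVP in the gas phase is 4.3 kcal/mol above the minimum at the reactant end of the path, with H7-C8 at 1.81 Å (bond order 0.08), H7-C7 at 1.13 Å (0.82).

Where on this stretch does the transition state lie? The transition state lies at 50% of the stretch of the path in which the bonds change.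

How high does the transition state stand above the reactant end? The calculation gives a barrier of 16.6 kcal/mol in electronic energy above the minimum at the reactant end of the path at B3LYP-D3(BJ)/def2-SVP in the gas phase. Beside it stands a barrier of 18.9 kcal/mol in electronic energy above the minimum at the reactant end of the path at ωB97M-V/def2-TZVP//B3LYP-D3(BJ)/def2-SVP in the gas phase.

How far have the forming and breaking bonds come at that saddle point? The two forming and breaking bonds have made 47% of their change in bond order at the transition state, on average: by that measure (under 40% early, over 60% late) it is central; where it lies on the way, in per cent of the stretch, is another measure. The path runs in one stage.

Beyond the transition state the atoms to look at are again H7, C7 and C8. How do the distances from H7 to the two carbons stand near the close of the stretch? At 93% of the stretch of the path in which the bonds change the electronic energy at B3LYP-D3(BJ)/def2-SVP in the gas phase is 9.0 kcal/mol below the minimum at the reactant end of the path, with H7-C8 at 1.14 Å (bond order 0.87), H7-C7 at 1.75 Å (0.06).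

The point at 93% of that stretch is not the path's end: its energy stands 39.9 kcal/mol above the minimum at the product end of the path. The step has a reaction energy in electronic energy between the minima at the two ends of the path at B3LYP-D3(BJ)/def2-SVP in the gas phase that comes to -48.9 kcal/mol.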